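Note to self, the reaction as drawn: `COC(=O)[C:1]1=[CH:2][C@H:4]2[C@@H]([N+](=O)[O-])C[C@@H:8]1[O:9][C:3]2=O>>COC(=O)[C:1]1=[CH:8]C[C@H]([N+](=O)[O-])[CH:4]=[CH:2]1.O=[C:3]=[O:9]`.

Groups around the reacting atoms, reading the reactant: the methyl ester group sits on C1, an alkene carbon that is double-bonded to C2 and single-bonded to C8. C2 carries one hydrogen and joins C1 to C4. C8 carries one hydrogen and the ring oxygen O9. C4 carries one hydrogen and the carbonyl carbon C3, and C3 is the atom that O9 is tied to, giving a lactone link that runs from C4 through C3 and O9 to C8. The nitro group is on the ring carbon next to C4, and a methylene connects that carbon to C8. The all-carbon ring of the reactant has six atoms.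

Now what happens. Two bonds break, C4-C3 and C8-O9, which cuts the whole lactone link out. C3 goes off with O9 and its carbonyl oxygen as carbon dioxide, and O9-C3 rises to a double bond. In the ring, C2-C1 drops to a single bond, while C4-C2 and C1-C8 each rise to a double bond. In the cyclohexadiene that remains, C4 and C8 each carry one hydrogen and nothing else outside the ring.

This reaction's class has a card (a summary in numbers, counted over reactions of one class), which rests on 57 reactions of our own computing; each is, as drawn, a retro-Diels-Alder loss of carbon dioxide from the bicyclic adduct of a 2-pyrone and an alkene; without exception they start from the adduct of 2-pyrone, methyl 2-pyrone-3-carboxylate or methyl 2-pyrone-5-carboxylate, and a monosubstituted alkene. The level is ωB97M-V/def2-TZVP//B3LYP-D3(BJ)/def2-SVP in the gas phase, the energies are electronic, and a barrier counts from the minimum at the reactant end of the path. The barriers on the card centre on a median of 38.5 kcal/mol and, for eight of ten, stay between 35.9 kcal/mol and 39.8 kcal/mol. On its own members, one left out at a time, the card's estimate errs by 1.1 kcal/mol on the mean and stays within two kcal/mol for 81% of them. This reaction's own estimate, made without it, is 38.5 kcal/mol. This reaction's calculated barrier is 36.6 kcal/mol. Of the card's barriers eight in ten fill a range, and this one lies inside it. The estimate missed by 1.9 kcal/mol, too high; that is larger than the card's mean error of 1.1 kcal/mol. At the saddle point, for C4-C3 eight of ten of the card's reactions have 1.79 Å to 1.84 Å, the card estimates 1.83 Å, and the calculation gives 1.84 Å; for C8-O9 eight of ten of the card's reactions have 2.12 Å to 2.19 Å, the card estimates 2.14 Å, and the calculation gives 2.13 Å.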